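`[H]/N=[C:5](/C/[CH:4]=[C:2](\C)O)[NH:3]O`

Making C5-C4 and N3-C2 and breaking N3-C5 takes the open chain of the reactant to the product in `[H]/N=[C:5](/C/[CH:4]=[C:2](\C)O)[NH:3]O>>[H]/N=[C:5]1/C[CH:4]1[C:2](C)(O)[NH:3]O`: what does this step do at each reacting atom, and how far is its barrier corrected?

The steps classed with this one are steps that start from one molecule, taken from two public data sets and computed anew; they share one pattern of bonds with it: a carbon-carbon bond forms, a carbon-nitrogen bond forms, a carbon-nitrogen bond breaks and a carbon-carbon double bond becomes a single bond. Of a structure only the changing bonds, and which of them have an atom in common, decide on membership; 10 non-hydrogen atoms is the largest member's size.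

The reactant is an open-chain enol. C5 bears a doubly bonded nitrogen with its hydrogen, a methylene carbon and N3. N3 bears one hydrogen and a hydroxyl group. The methylene carbon joins C5 to C4, and C4, with one hydrogen, is double-bonded to C2, which bears a methyl group and a hydroxyl group. In the same step N3-C5 breaks, N3-C2 forms, C5-C4 forms and C2-C4 drops to a single bond. At the saddle point the reacting atoms C5, C4, C2 and N3 form a ring of four atoms. The product holds a new three-membered carbon ring of C5, C4 and the methylene carbon, with the doubly bonded nitrogen outside it on C5. C4 now bears C2 outside the ring, and C2, now a saturated carbon, bears N3 beside its methyl and hydroxyl groups.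

One level throughout, B3LYP-D3(BJ)/def2-SVP, gas phase, geometries and harmonic frequencies included; in this class one molecule passes through the saddle point; each barrier is taken from the minimum at the reactant end of the path. Vibrations keep half a quantum each even at absolute zero: the zero-point energy; its change on the way to the saddle point goes into the barrier. For this step the calculation gives 70.3 kcal/mol in electronic energy and 68.7 kcal/mol with zero-point energy: its correction is -1.6 kcal/mol. Among 180 steps of this class the correction runs from -3.8 kcal/mol to -1.2 kcal/mol in four cases of five, with -2.0 kcal/mol as its median; the step told here lies inside that range. On a further step of the class take 2.0 kcal/mol off the electronic barrier and keep a margin of 1.8 kcal/mol: that held in at least four of five counted steps. Tried on this step: 70.3 kcal/mol with 2.0 kcal/mol taken off comes to 68.3 kcal/mol; the calculation gives 68.7 kcal/mol: 0.4 kcal/mol off, inside the margin.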